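Two aldehydes add to the same diene, and the fluoro member is drawn as `C[C:8](=[CH2:5])[C:3](F)=[CH2:6].FC[CH:1]=[O:9]>>C[C:8]1=[C:3](F)[CH2:6][O:9][C@H:1](CF)[CH2:5]1`. In the diene `[CH2:5]=[C:8](C)[C:3](=[CH2:6])F`, a methyl group stands on C8 and a fluorine on C3, while the methylene ends C5 and C6 carry no substituent. The aldehyde offers its carbonyl carbon C1 and its oxygen O9. The new bonds C5-C1 and C6-O9 close the six-membered ring of the product `C[C:8]1=[C:3](F)[CH2:6][O:9][C@H:1](CF)[CH2:5]1`. In the drawn product, C8-C3 rises to a double bond, while C5-C8, C3-C6 and C1-O9 each drop to a single bond. The two members differ on the methylene carbon bound to C1, an atom next to a reacting atom. That methylene carries a fluorine in the fluoro member, `O=CCF`, and a 2-furyl ring in the 2-furyl member, `O=CCc1ccco1`, whose product is `CC1=C(F)CO[C@@H](Cc2ccco2)C1`.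

The forecaster reasoned that the barrier would depend mainly on the electrophilicity of the carbonyl. A fluorine one carbon away from the carbonyl should pull electron density inductively and should make C1 a better acceptor for C5. The furylmethyl group was thought to leave the electrophilicity of C1 unenhanced. The forecaster pictured a non-bonded attraction from the furan ring as a partial compensation. It expected that attraction to recover only part of the electronic disadvantage. The forecaster concluded that the fluoro member would have the lower barrier, and it guessed a size for the gap.

What follows is electronic energy at ωB97M-V/def2-TZVP on geometries from B3LYP-D3(BJ)/def2-SVP in the gas phase, with each barrier counted from the separated molecules, wherever nothing else is named. On the direction of the difference, the blind forecast that the fluoro member would have the lower barrier holds: the barrier in electronic energy above the separated molecules at ωB97M-V/def2-TZVP//B3LYP-D3(BJ)/def2-SVP in the gas phase for the fluoro member, 23.9 kcal/mol, is lower than that for the 2-furyl member, 25.2 kcal/mol. The blind forecast of 1.5 kcal/mol for the gap by which the fluoro member would lie below the other, both barriers taken in electronic energy above the separated molecules at ωB97M-V/def2-TZVP//B3LYP-D3(BJ)/def2-SVP in the gas phase, came out 0.2 kcal/mol too large, which counts as a hit. In the calculation, the barrier in electronic energy above the separated molecules at ωB97M-V/def2-TZVP//B3LYP-D3(BJ)/def2-SVP in the gas phase of the 2-furyl member lies 1.3 kcal/mol above that of the fluoro member.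

At the transition state of each member, the reacting atoms form a ring of six atoms, in the endo arrangement. Bond orders are Wiberg bond orders in the IAO basis, at B3LYP-D3(BJ)/def2-SVP. The inspection of the two forming bonds starts at C1, the atom next to the change. C5-C1 is further along than C6-O9 at the transition state of the fluoro member, and C5-C1 is further along than C6-O9 at the transition state of the 2-furyl member. For the progress of these bonds, the two members are about the same in the mean share of their change in bond order that the two forming bonds have made, the share of its change in bond order that C5-C1 has made, the share of its change in bond order that C6-O9 has made and the synchronicity, all at the transition state. Along the path, the transition state is central in both members. Where the step ends, the reaction energy in electronic energy between the separate, relaxed molecules of the two sides at ωB97M-V/def2-TZVP//B3LYP-D3(BJ)/def2-SVP in the gas phase for the fluoro member, -29.1 kcal/mol, and that for the 2-furyl member, -28.9 kcal/mol, are about the same. For comparison, the barrier in electronic energy above the separated molecules at B3LYP-D3(BJ)/def2-SVP in the gas phase for the 2-furyl member, 19.8 kcal/mol, is higher than that for the fluoro member, 16.7 kcal/mol.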